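The forecaster could see the drawn structures, the bonds that change, the level of theory, the medium and the question asked. It could see no number from the calculation. The step on the page is `C[N+:9](=[CH2:8])[N-:2]C(=O)C(F)(F)F.c1csc([C:3]#[CH:7])c1>>C[N:9]1[CH2:8][CH:7]=[C:3](c2cccs2)[N:2]1C(=O)C(F)(F)F`. The step drawn here, read from left to right, is a 1,3-dipolar cycloaddition of an azomethine imine to an alkyne. Partner A is `[CH2:8]=[N+:9](C)[N-:2]C(=O)C(F)(F)F`, which bears N2, C8 and N9, and partner B is `[CH:7]#[C:3]c1cccs1`, which bears C3 and C7.

Reading the drawing as a synthetic chemist would, partner A has a methyl group and the methylene end C8 on N9, which carries the formal positive charge. N2 carries the formal negative charge and the trifluoroacetyl group. In partner B the thiophene ring sits on C3, and C7 is the terminal carbon with its hydrogen. The new bonds are C8-C7 and N2-C3. C8-N9 drops to a single bond, and C7-C3 is drawn triple in partner B and double in the product. The product is a five-membered ring holding two adjacent nitrogens.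

The forecaster reasoned that the trifluoroacetyl group would spread the negative charge of N2 into its carbonyl and make N2 a poor nucleophile. It reasoned that C8 would carry the reactive frontier density, mistaking that carbon for the nucleophilic end, which in an azomethine imine is the end nitrogen, N2. The forecaster thought the thiophene ring would polarize the triple bond and leave C7 as the more electrophilic and more accessible carbon. From that mistaken view of the dipole, the forecaster argued that C8 would attack C7 and that these two polarizations would reinforce each other. It expected C8-C7 to be the shorter contact at the transition state and N2-C3 to trail at a clearly greater distance. For the barrier the forecaster reasoned that the trifluoroacetyl group would stabilize the dipole and that the thienyl substituent would activate the alkyne only modestly. The forecaster pictured both forming bonds still long and the triple bond only partly perturbed at the saddle point. It concluded that the transition state would lie early on the way to the product.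

Start with the geometry. The optimised saddle point has C8-C7 at 1.99 Å at the transition state. The forecast of 2.20 Å for C8-C7 came out 0.21 Å too long. The second new bond stands at N2-C3 at 3.12 Å. The forecast of 2.50 Å for N2-C3 came out 0.62 Å too short. For comparison, the closed ring has C8-C7 at 1.51 Å at the product end of the path and N2-C3 at 1.43 Å.

Distances are one measure, and bond orders are another. The charges are IAO charges and the bond orders are of Wiberg's kind, in the IAO basis, at B3LYP-D3(BJ)/def2-SVP. How far has each new bond come? The saddle point shows a C8-C7 bond order of 0.44 at the transition state and an N2-C3 bond order of 0.06. Put as progress, C8-C7 stands at 43% of its change in bond order, and N2-C3 stands at 6% of its change in bond order. On average the two forming bonds stand at 25% of their change in bond order. The blind forecast that the transition state would be early holds: this is an early transition state. The two old bonds at that same point show a C8-N9 bond order of 1.35 at the transition state and a C7-C3 bond order of 2.39. C8-C7 is further along than N2-C3 at the transition state, with a synchronicity of 0.26 at the transition state. The path runs in two stages through a single transition state, with no minimum between them.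

Now the frontier orbitals of the two separate molecules. Partner A has the HOMO of partner A at -7.0 eV at B3LYP-D3(BJ)/def2-SVP and the LUMO of partner A at -2.2 eV at B3LYP-D3(BJ)/def2-SVP. Partner B has the HOMO of partner B at -6.3 eV at B3LYP-D3(BJ)/def2-SVP and the LUMO of partner B at -1.3 eV at B3LYP-D3(BJ)/def2-SVP. The gap from the HOMO of partner B to the LUMO of partner A at B3LYP-D3(BJ)/def2-SVP, 4.0 eV, is smaller than the gap from the HOMO of partner A to the LUMO of partner B at B3LYP-D3(BJ)/def2-SVP, 5.7 eV.

That leaves the energies, the figures a chemist planning this step would ask for. Unless the sentence names something else, read every energy as electronic energy at ωB97M-V/def2-TZVP on geometries from B3LYP-D3(BJ)/def2-SVP in the gas phase and every barrier as measured from the separated molecules. For the whole step the calculation gives a -57.8 kcal/mol reaction energy in electronic energy between the separate, relaxed molecules of the two sides at ωB97M-V/def2-TZVP//B3LYP-D3(BJ)/def2-SVP in the gas phase. The computed path makes the partners cross a barrier that comes to 10.7 kcal/mol in electronic energy above the separated molecules at ωB97M-V/def2-TZVP//B3LYP-D3(BJ)/def2-SVP in the gas phase. The blind forecast of 20.0 kcal/mol for the barrier in electronic energy above the separated molecules at ωB97M-V/def2-TZVP//B3LYP-D3(BJ)/def2-SVP in the gas phase came out 9.3 kcal/mol too high.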